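You start with the groups around the reacting atoms in `C[C:8](=[O:2])/[C:1](C)=[C:9](\C)N>>C[C:8]1=[C:1](C)[C@@:9](C)(N)[O:2]1`: C8 carries a methyl group and the carbonyl oxygen O2, its neighbour C1 carries a methyl group, and C9, at the other end of the carbon-carbon double bond, carries a methyl group and an amino group. Sorted by what happens to the bonds, this step stands with steps that start from one molecule, from a public data set, recomputed alike, in which likewise a carbon-oxygen bond forms, a carbon-carbon single bond becomes a double bond, a carbon-carbon double bond becomes a single bond and a carbon-oxygen double bond becomes a single bond. In the steps of one class the same bonds change and the same ones share an atom; the members have at most 9 non-hydrogen atoms. What is the starting molecule, then? It is an open chain in which the carbonyl carbon C8 is joined to C1, and C1 is joined to C9 by a double bond, with the carbonyl group and the amino group at the two ends of that chain. Which atoms meet? O2 and C9, which stand apart in the drawing with C8 and C1 between them. The C9-O2 bond forms. In the same step C1-C9 drops to a single bond, C8-C1 rises to a double bond, and C8-O2 drops to a single bond. Notice that you have one molecule on each side of the arrow, with the same atoms in both. What is new in the product? You get a four-membered ring closed through O2, which is now held by single bonds to C8 and C9. And C9 is now a stereocentre bearing four different partners: O2, C1, its methyl group and its amino group. The geometries come from B3LYP-D3(BJ)/def2-SVP; the barriers, electronic energies in the gas phase, count from the minimum at the reactant end of the path. From B3LYP-D3(BJ)/def2-SVP to ωB97M-V/def2-TZVP this step's barrier goes from 34.1 kcal/mol to 33.2 kcal/mol: by -0.9 kcal/mol. The 123 steps of its class computed alike show -2.1 kcal/mol in the median for that change, eight of ten between -4.3 kcal/mol and -0.6 kcal/mol: this step lies inside that span. Here the allowance outweighs the class's median move, -2.1 kcal/mol; for a next step of this class computed alike, add the class's median to its barrier at B3LYP-D3(BJ)/def2-SVP and allow 2.2 kcal/mol either way for the barrier at ωB97M-V/def2-TZVP: the sum lay that near in eight of ten or more of the steps counted. Taken as it is, this step's barrier at B3LYP-D3(BJ)/def2-SVP misses the one at ωB97M-V/def2-TZVP by 0.9 kcal/mol; with the median added it reads 32.0 kcal/mol and misses by 1.2 kcal/mol: within the allowance; here the barrier at B3LYP-D3(BJ)/def2-SVP taken as it is lies nearer than the sum. This step is itself among the 123 steps counted.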